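Question: for the addition of `[N-]=[N+]=N` to `C=C=C`, follow the reaction along its path and say where the transition state lies, what the barrier is, and where each of the two new bonds reaches the middle of its change.

At the reactant end there are two separate molecules. One is the three-carbon chain `C=[C:6]=[CH2:2]`, in which the middle carbon C6 holds a double bond to each of its neighbours; one of these neighbours is the methylene end C2. The other is the chain of three nitrogen atoms `[N-:3]=[N+:1]=[NH:8]`. Its middle atom N1 is drawn with a positive formal charge, its end atom N3 with a negative one, and the other end, N8, carries the only hydrogen on nitrogen.

The product is `C=[C:6]1[NH:8][N:1]=[N:3][CH2:2]1`. Reading it against the reactants gives the bonds that must change. C2-N3 forms and N8-C6 forms, so a ring closes. As drawn, this ring holds three nitrogen atoms and two carbon atoms. Inside it, C2-C6 drops to a single bond, and N8-N1 drops to a single bond as well. The second double bond at C6, the one to the unlabelled methylene group, is drawn unchanged and stays outside the ring. At the transition state the reacting atoms form a ring of five atoms.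

Three things are open. Is there any stop on the way between the two ends? Where on the path is the top, and how high is it? And at which place does each new bond reach the middle of its change?

Two conventions come in here. For the bonds, bond orders are Wiberg bond orders in the IAO basis. For the energies, energies are given in electronic energy at B3LYP-D3(BJ)/def2-SVP in the gas phase, unless something else is named, and a barrier is counted from the complex of the two partners.

On the course of the path as a whole, the path runs in one stage.

The place to look now is the pair of gaps between the two molecules, from C2 to N3 and from N8 to C6. In the calculation, at 26% of the stretch of the path in which the bonds change the electronic energy at B3LYP-D3(BJ)/def2-SVP in the gas phase is 21.1 kcal/mol above the complex of the two partners, with C2-N3 at 2.31 Å (bond order 0.22), N8-C6 at 2.23 Å (0.21).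

Next comes the question of the top. According to the computed path, the transition state lies at 36% of the stretch of the path in which the bonds change. Judged by how far the bond changes have come, the transition state is early. The climb to this point is a barrier in electronic energy above the complex of the two partners at B3LYP-D3(BJ)/def2-SVP in the gas phase that comes to 22.3 kcal/mol. A single-point energy on the same geometries yields a barrier in electronic energy above the complex of the two partners at ωB97M-V/def2-TZVP//B3LYP-D3(BJ)/def2-SVP in the gas phase that comes to 26.5 kcal/mol.

Beyond the top, the thing to watch is the middle of each bond's change. For the bond at the methylene end, C2-N3 reaches half of its change at 48% of the stretch of the path in which the bonds change. For the bond at the middle carbon, N8-C6 reaches half of its change at 52% of that stretch.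

What remains is the product end, where the two gaps have become ring bonds. There, at 99% of the stretch of the path in which the bonds change the electronic energy at B3LYP-D3(BJ)/def2-SVP in the gas phase is 29.9 kcal/mol below the complex of the two partners, with C2-N3 at 1.64 Å (bond order 0.93), N8-C6 at 1.43 Å (1.05).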